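Here is the problem as it is set. Tetramethylallene `CC(C)=C=C(C)C` and carbon dioxide `O=C=O` combine to one molecule, `CC(C)=C1OC(=O)C1(C)C`, and the labelled reaction is `CC(C)=[C:1]=[C:5](C)C.O=[C:2]=[O:9]>>CC(C)=[C:1]1[O:9][C:2](=O)[C:5]1(C)C`. We are asked how high the barrier of this step is and what its reaction energy is. On the convention: the level is B3LYP-D3/TZVP in the gas phase and the energies are given in electronic energy, unless something else is named; a barrier is counted from the separate reactants, each as the data set optimised it on its own. The RGD1 data set reports no path followed from this saddle point at a DFT level; it assigned the saddle point to this reaction with a trained classifier; the energies, at B3LYP-D3/TZVP, are the set's own, and the bond orders and charges are ours, at B3LYP-D3(BJ)/def2-SVP on the set's geometries.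

Let us read the structures. In the allene, C1 is the middle carbon and C5 is an outer carbon that bears two methyl groups. In carbon dioxide, C2 is the carbon and O9 one of its oxygens. In the product these four atoms make a four-membered ring. C5-C2 forms and C1-O9 forms. C5-C1 drops to a single bond, and C2-O9 drops to a single bond as well. The other double bond at C1, the one to the isopropylidene carbon, stands in the product as it stands in the reactant, and so does the second oxygen on C2 as a carbonyl. The reacting atoms at the saddle point therefore form a ring of four.

What kind of transition state do we draw on the board? The forecaster reasoned that the outer carbons of an allene are the nucleophilic sites and that the middle carbon is the electrophilic one, which is probably wrong for tetramethylallene, where electrophiles usually attack the middle carbon. It reasoned that the methyl groups on C5 would enrich that carbon and would steady positive charge building on C1; this too is probably mistaken, as they chiefly push π density toward C1 and steady positive charge on C5. The forecaster thought of C2 as strongly electrophilic and of the oxygens as nucleophilic. From this one would expect an uneven saddle point, in which the carbon-carbon contact should be the tighter one and the oxygen should only be swinging toward C1.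

Now the geometry. The calculation gives C5-C2 at 1.63 Å and C1-O9 at 2.47 Å at the transition state. On the carbon-carbon distance: the forecast of 2.00 Å for C5-C2 was 0.37 Å too long. On the carbon-oxygen distance: the forecast of 2.30 Å for C1-O9 was 0.17 Å too short.

How far has each bond come in electronic terms? A word on definitions: bond orders are Wiberg bond orders in the IAO basis and charges are IAO charges, at B3LYP-D3(BJ)/def2-SVP on the data set's geometries. On the two new bonds: C5-C2 has made 82% of its change in bond order at the transition state, and C1-O9 has made 23% of its change in bond order. For the other two sides of the ring the calculation gives a C5-C1 bond order of 1.20 and a C2-O9 bond order of 1.46. For the charges the calculation gives C1 with a charge of 0.28 e and O9 with a charge of -0.54 e. As one number for the unevenness we have a synchronicity of 0.44 at the transition state.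

That leaves the height. The forecaster argued that carbon dioxide should be a poor partner because its carbonyl bonds are strong. It reasoned that the small lactone ring would give back too little energy to make up for them, so the saddle point was expected to lie high. The calculation gives a barrier of 66.1 kcal/mol in electronic energy at B3LYP-D3/TZVP in the gas phase (above the separate reactants, each as the data set optimised it on its own). On the barrier: the blind forecast of 36.0 kcal/mol for the barrier in electronic energy at B3LYP-D3/TZVP in the gas phase (above the separate reactants, each as the data set optimised it on its own) was 30.1 kcal/mol too low.

Setting the product beside the reactants, the calculation gives a 4.8 kcal/mol reaction energy in electronic energy at B3LYP-D3/TZVP in the gas phase (between the molecules of the two sides, each as the data set optimised it on its own). For the way back, ring opening of the lactone, it gives a reverse barrier in electronic energy at B3LYP-D3/TZVP in the gas phase (above the product as the data set optimised it on its own) that comes to 61.3 kcal/mol.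

Answer: a barrier of 66.1 kcal/mol in electronic energy at B3LYP-D3/TZVP in the gas phase (above the separate reactants, each as the data set optimised it on its own); a reaction energy of 4.8 kcal/mol in electronic energy at B3LYP-D3/TZVP in the gas phase (between the molecules of the two sides, each as the data set optimised it on its own).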